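Study note to self: one step, one saddle point, four levels. Start with the structures. In the five-membered ring of `N#C[C:1]1=[CH:5][CH:2]=[CH:8]C1`, C1 carries a cyano group and is drawn double to C5, C2 is drawn double to C8, and a ring methylene joins C8 back to C1. C5, C2 and C8 each carry one hydrogen. In `C[C:3]#[C:7]C#N`, C3 carries a methyl group, C7 carries a cyano group, and C3-C7 is the triple bond.

The step as drawn: `N#C[C:1]1=[CH:5][CH:2]=[CH:8]C1.C[C:3]#[C:7]C#N>>C[C:3]1=[C:7](C#N)[C@H:8]2C[C@:1]1(C#N)[CH:5]=[CH:2]2`. As drawn, from left to right, this step is a Diels-Alder reaction with an alkyne as the dienophile.

Two bonds form, C1-C3 and C8-C7. Each of them has one carbon that bears a cyano group: C1 in the first, C7 in the second. C5-C2 rises to a double bond. C1-C5 drops to a single bond, and so does C2-C8. C3-C7, triple in `C[C:3]#[C:7]C#N`, is drawn double in `C[C:3]1=[C:7](C#N)[C@@H:8]2[CH:2]=[CH:5][C@@:1]1(C#N)C2`, with the methyl group on C3 and the cyano group on C7. The ring methylene ends up as a bridge between C8 and C1.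

At the saddle point the reacting atoms form a ring of six atoms. That saddle point and the minima on both sides were optimised at B3LYP-D3(BJ)/def2-SVP, and every other level here is a single point on those geometries. Two questions are open. How high is the barrier at the geometry's own level? And how far does the number differ from one level to the next, for the barrier and for the reaction energy?

Here the level is B3LYP-D3(BJ)/def2-SVP in the gas phase, energies are told in electronic energy and a barrier is measured from the separated molecules, save where something else is named. For the climb to the saddle point, the calculation arrives at a barrier of 15.7 kcal/mol in electronic energy above the separated molecules at B3LYP-D3(BJ)/def2-SVP in the gas phase. For the step as a whole it has a reaction energy that comes to -29.5 kcal/mol in electronic energy between the separate, relaxed molecules of the two sides at B3LYP-D3(BJ)/def2-SVP in the gas phase.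

Next on my list is B3LYP/6-31G(d). What does it give for the barrier? On those geometries the calculation yields a barrier of 24.4 kcal/mol in electronic energy above the separated molecules at B3LYP/6-31G(d)//B3LYP-D3(BJ)/def2-SVP in the gas phase. From B3LYP-D3(BJ)/def2-SVP to B3LYP/6-31G(d)//B3LYP-D3(BJ)/def2-SVP the barrier, counted from the separated molecules, rises by 8.7 kcal/mol; both barriers are in electronic energy in the gas phase. The step as a whole comes with a reaction energy that comes to -21.1 kcal/mol in electronic energy between the separate, relaxed molecules of the two sides at B3LYP/6-31G(d)//B3LYP-D3(BJ)/def2-SVP in the gas phase.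

Then comes ωB97X-D/def2-SVP. What does it give for the barrier? On the same geometries there is a barrier of 19.4 kcal/mol in electronic energy above the separated molecules at ωB97X-D/def2-SVP//B3LYP-D3(BJ)/def2-SVP in the gas phase. From B3LYP-D3(BJ)/def2-SVP to ωB97X-D/def2-SVP//B3LYP-D3(BJ)/def2-SVP the barrier, counted from the separated molecules, rises by 3.7 kcal/mol; both barriers are in electronic energy in the gas phase. For the whole step there is a reaction energy that comes to -36.8 kcal/mol in electronic energy between the separate, relaxed molecules of the two sides at ωB97X-D/def2-SVP//B3LYP-D3(BJ)/def2-SVP in the gas phase.

That leaves M06-2X/def2-TZVP, and the same two questions for it. On those geometries once more, the calculation arrives at a barrier of 20.1 kcal/mol in electronic energy above the separated molecules at M06-2X/def2-TZVP//B3LYP-D3(BJ)/def2-SVP in the gas phase. From B3LYP-D3(BJ)/def2-SVP to M06-2X/def2-TZVP//B3LYP-D3(BJ)/def2-SVP the barrier, counted from the separated molecules, rises by 4.4 kcal/mol; both barriers are in electronic energy in the gas phase. For the whole step, the last entry in my notes is a reaction energy that comes to -28.8 kcal/mol in electronic energy between the separate, relaxed molecules of the two sides at M06-2X/def2-TZVP//B3LYP-D3(BJ)/def2-SVP in the gas phase.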